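Student: How high is the barrier of this fragmentation, and how does the number depend on the level at which it is evaluated?

Let us begin with what the drawing shows. The reactant `C[C:1](O)([OH:5])[CH:9](C)[C:4](O)=[O:2]` has two neighbouring carbons that matter. C1 carries a methyl group and two hydroxyl groups; one of these is O5, which holds the hydrogen H5. Next to it stands C9, which bears a methyl group and the carboxylic acid carbon C4, and C4 has the carbonyl oxygen O2. The products are `C[C:1](O)=[O:5]` and `C[CH:9]=[C:4](O)[OH:2]`.

Reading one side against the other tells us which bonds are involved. O5-H5 breaks and O2-H5 forms, so the hydrogen passes from one oxygen to the other. C1-C9 breaks, and that cuts the molecule into two parts. C1-O5 rises to a double bond, which gives the acid group of the first product. C4-C9 rises to a double bond, and C4-O2 drops to a single bond. At the saddle point the reacting atoms O5, H5, O2, C4, C9 and C1 form a ring of six atoms.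

The saddle point and the minima on both sides were optimised at B3LYP-D3(BJ)/def2-SVP; every other level is a single point on those geometries. Now the open questions. How high is the climb at the geometry's own level? What does each of the other levels give for it? By how much does each of them differ from the geometry's own level?

Before any energy, the convention: energies are given in electronic energy at B3LYP-D3(BJ)/def2-SVP in the gas phase, unless something else is named, and a barrier is counted from the minimum at the reactant end of the path.

For the climb to the six-membered saddle point, on the geometries optimised at B3LYP-D3(BJ)/def2-SVP, the saddle point's and those of the minima on both sides, the barrier in electronic energy above the minimum at the reactant end of the path in the gas phase comes to 34.3 kcal/mol at B3LYP-D3(BJ)/def2-SVP, 35.2 kcal/mol at B3LYP/def2-SVP, 38.3 kcal/mol at M06-2X/def2-TZVP and 40.4 kcal/mol at ωB97M-V/def2-TZVP.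

The reaction energy is a separate matter. The calculation finds a 13.7 kcal/mol reaction energy in electronic energy between the minima at the two ends of the path at B3LYP-D3(BJ)/def2-SVP in the gas phase. The second level on the same structures yields a 10.2 kcal/mol reaction energy in electronic energy between the minima at the two ends of the path at B3LYP/def2-SVP//B3LYP-D3(BJ)/def2-SVP in the gas phase. Next comes a 17.6 kcal/mol reaction energy in electronic energy between the minima at the two ends of the path at M06-2X/def2-TZVP//B3LYP-D3(BJ)/def2-SVP in the gas phase. The fourth level has an 18.3 kcal/mol reaction energy in electronic energy between the minima at the two ends of the path at ωB97M-V/def2-TZVP//B3LYP-D3(BJ)/def2-SVP in the gas phase.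

Now the shifts of the barrier, in the same order of levels. To start, set against B3LYP-D3(BJ)/def2-SVP, B3LYP/def2-SVP//B3LYP-D3(BJ)/def2-SVP moves the barrier, counted from the minimum at the reactant end of the path, by 0.9 kcal/mol, which counts as about the same, both in electronic energy in the gas phase. Then, set against B3LYP-D3(BJ)/def2-SVP, M06-2X/def2-TZVP//B3LYP-D3(BJ)/def2-SVP raises the barrier, counted from the minimum at the reactant end of the path, by 4.0 kcal/mol, both in electronic energy in the gas phase. Finally, set against B3LYP-D3(BJ)/def2-SVP, ωB97M-V/def2-TZVP//B3LYP-D3(BJ)/def2-SVP raises the barrier, counted from the minimum at the reactant end of the path, by 6.1 kcal/mol, both in electronic energy in the gas phase.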